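`FC(F)(F)[C:4]([CH:5]=[C:2]=[O:7])=[O:8].CC[CH:3]=[O:9]>>CC[C@H:3]1[O:8][C:4](C(F)(F)F)=[CH:5][C:2](=[O:7])[O:9]1` is the ethyl member; `FC(F)(F)[C:4]([CH:5]=[C:2]=[O:7])=[O:8].[CH2:3]=[O:9]>>FC(F)(F)[C:4]1=[CH:5][C:2](=[O:7])[O:9][CH2:3][O:8]1` is the hydrogen member. The pair shown is made of two reactions of a single class: each time, from left to right as drawn, a [4+2] cycloaddition of an alpha-oxoketene with a carbonyl compound to a 1,3-dioxin-4-one. The two reactions differ at one position: C3 bears an ethyl group in the ethyl member and, in that place, a hydrogen atom in the hydrogen member. The left-hand side of each holds the same alpha-oxoketene, `[O:7]=[C:2]=[CH:5][C:4](=[O:8])C(F)(F)F`, in which O7 is double-bonded to C2, C2 is double-bonded to C5, and C5 is singly bonded to C4; C4 carries a trifluoromethyl group and is double-bonded to O8. Beside it stands the carbonyl partner, with C3 double-bonded to O9: propanal in the ethyl member, formaldehyde in the hydrogen member. The right-hand side of each holds one molecule, and that molecule contains a ring of six atoms. The ring runs C3, O8, C4, C5, C2, O9 and back to C3. The right-hand side has two new bonds, O8-C3 and C2-O9. C4-C5 rises to a double bond. O8-C4 drops to a single bond, C5-C2 drops to a single bond and C3-O9 drops to a single bond. On both sides the varied group sits on C3, an atom whose bonds change; on the right-hand side, that atom is the ring carbon between O8 and O9. Lower means further towards the negative; at 1.0 kcal/mol or less apart, two reaction energies are too close to call; gas phase and electronic energy are common to the four reaction energies; right-hand side less left-hand side, taken between the separate, relaxed molecules of the two sides: that is either member's reaction energy; the four numbers rest on the structures optimised at B3LYP-D3(BJ)/def2-SVP. The ethyl member has a reaction energy of -27.8 kcal/mol at B3LYP/def2-SVP, the hydrogen member one of -31.4 kcal/mol; the hydrogen member's reaction energy is the lower of the two, by 3.6 kcal/mol. Taken at B3LYP-D3(BJ)/def2-SVP, the reaction energy is -32.7 kcal/mol in the ethyl member's case and -35.2 kcal/mol in the hydrogen member's: the hydrogen member is lower in reaction energy by 2.5 kcal/mol. Subtracting the ethyl member's reaction energy from the hydrogen member's gives the energy of a formal exchange: the hydrogen member's reaction forwards, the ethyl member's backwards. The ethyl member's reaction energy shifts by -4.9 kcal/mol between B3LYP/def2-SVP and B3LYP-D3(BJ)/def2-SVP; the hydrogen member's shifts by -3.8 kcal/mol; the difference was -3.6 kcal/mol and becomes -2.5 kcal/mol: a change of 1.1 kcal/mol. For 828 counted pairs from 470 reactions of the class, this change of level shifts a reaction energy by 5.6 kcal/mol and the difference within a pair by 0.5 kcal/mol, median sizes; in eight pairs out of ten the difference changes by at most 1.1 kcal/mol; 572 pairs can be ranked at B3LYP/def2-SVP, and at B3LYP-D3(BJ)/def2-SVP the ranking is unchanged in 503, reversed in 1 and lost, as too close, in 68; this pair was itself counted for the class. Looking ahead to the next pair of this class, the difference at B3LYP/def2-SVP serves as the estimate at B3LYP-D3(BJ)/def2-SVP, to within 1.1 kcal/mol eight times out of ten; of the 572 ranked pairs the ranking survives in 503; for a single reaction energy the median shift is 5.6 kcal/mol: at least twice a difference's 0.5 kcal/mol; whether either level is right in itself, these counts do not say. This pair: a change of 1.1 kcal/mol in the difference, within the 1.1 kcal/mol that covers eight pairs in ten; at B3LYP/def2-SVP as at B3LYP-D3(BJ)/def2-SVP, the lower reaction energy belongs to the hydrogen member.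

How often such an estimate holds was counted on some computed cases of the class; for further cases it may hold less often.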